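Which bonds change in the step `CC(=O)c1ccc([C:4]2=[CH:1][C@@H:7]([SiH3:9])[CH:2]=[CH:5]2)cc1>>CC(=O)c1ccc([C:4]2=[CH:5][C@H:2]([SiH3:9])[CH:7]=[CH:1]2)cc1`, and how high is its barrier? Si9-C2 has to be made and Si9-C7 has to be broken. As drawn, from left to right, this step is a [1,5]-sigmatropic shift of a silyl group around a cyclopentadiene ring. The reactant contains a cyclopentadiene ring of five carbons, joined in the sequence C4, C1, C7, C2, C5 and closed by a bond from C5 to C4. As drawn, this ring holds two carbon-carbon double bonds, C4-C1 and C2-C5. C7 is the one saturated ring carbon. It bears the silyl group, a silicon atom with three hydrogens, and one hydrogen of its own, and it is a stereocentre as drawn. C4 bears a phenyl ring, and that phenyl ring carries an acetyl group para to the point of attachment. C1, C2 and C5 each bear one hydrogen. C1 and C2 are the two ring neighbours of C7, and the silyl group is the one group that changes its point of attachment. Si9-C7 breaks and Si9-C2 forms, between C7 and its ring neighbour C2. In the same step, C7-C1 rises to a double bond and C5-C4 rises to a double bond, while C2-C5 drops to a single bond and C4-C1 drops to a single bond. The five carbons remain one ring, and C4 keeps the phenyl ring with its acetyl group. What is new in the product is a saturated C2 bearing the silyl group and its own hydrogen, a stereocentre as drawn, and a doubly bonded C7 that keeps its single hydrogen. Geometries from B3LYP-D3(BJ)/def2-SVP; on them electronic energies in the gas phase, barriers from the reactant at its lowest located minimum. At M06-2X/def2-TZVP this step's barrier is 11.6 kcal/mol, at ωB97M-V/def2-TZVP 12.7 kcal/mol: a move by +1.1 kcal/mol. Of its class 212 steps are computed alike: for them that move has a median of +1.0 kcal/mol, and eight of ten lie between +0.7 kcal/mol and +1.1 kcal/mol: this step lies at the upper edge of that span. What to allow for on a next step of this class computed alike: 0.3 kcal/mol around the barrier at M06-2X/def2-TZVP with the class's median added, as in eight of ten or more of these steps. Tried on this step: 12.6 kcal/mol expected, 12.7 kcal/mol found at ωB97M-V/def2-TZVP: off by 0.1 kcal/mol, inside the allowance.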